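What could the forecaster see, and what not? It saw the two drawn structures, the list of bonds that change, and the method to be used. It saw no number of the calculation.

What do the structures show? The reactant is `[H]/N=[C:7]1\[C@@:4](O)([CH2:3]N)[C:1]1(C)C`. C7, C4 and C1 make a ring of three carbon atoms. C7 carries the exocyclic imine nitrogen, C4 carries a hydroxyl group and the aminomethyl carbon C3, and C1 carries two methyl groups. The product is `[H]/N=[C:7](/[C:4](O)=[C:1](C)C)[CH2:3]N`, an open chain.

Which bonds have to change? C3-C4 breaks and C7-C1 breaks, while C3-C7 forms. C4-C1 rises to a double bond. The four reacting atoms make a ring of four atoms at the transition state.

How did the forecaster reason toward the barrier? The forecaster pictured a shift of the aminomethyl group joined to an opening of the ring. It reasoned that the hydroxyl group would ease the departure of C3 from C4. It thought that the two methyl groups would steady whatever partial charge develops on C1. The imine carbon was expected to take up the migrating group readily. Against these helps, the forecaster argued that the bond breaking in a single motion should be costly. From this balance it guessed its value for the barrier.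

What did it expect of the geometry? Both breaking bonds should be stretched but not severed, in the forecaster's view. The forecaster reasoned that the cleavage of the ring bond C7-C1 would come somewhat behind the shift, so that C7-C1 should be the less stretched of the two. The product was expected to be much more stable than the reactant, yet the forecaster thought that real reorganisation of the geometry would be needed. Weighing the two, the forecaster judged that the transition state would be central.

What does the saddle point look like? The calculation gives 2.20 Å for C3-C4 and 2.46 Å for C7-C1 and 2.41 Å for C3-C7 at the transition state. On the two breaking bonds: C7-C1 at the transition state, 2.46 Å, is longer than C3-C4, 2.20 Å. The forecaster's guess that C7-C1 would be the less stretched bond does not hold.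

How far has each bond changed there? A word on definitions comes in at this place: the charges are IAO charges and the bond orders are of Wiberg's kind, in the IAO basis, at B3LYP-D3(BJ)/def2-SVP on the data set's geometries. The calculation gives a C3-C4 bond order of 0.31 at the transition state, a C7-C1 bond order of 0.20 and a C3-C7 bond order of 0.25. For the bond that becomes double it gives a C4-C1 bond order of 1.34. In shares of the whole change, C3-C4 has made 67% of its change in bond order, and C7-C1 has made 71% of its change in bond order. For the forming bond, C3-C7 has made 24% of its change in bond order. Over all of them, the three forming and breaking bonds have made 54% of their change in bond order on average.

How high is the barrier? On the convention: energies are given in electronic energy at B3LYP-D3/TZVP in the gas phase, unless something else is named, and a barrier is counted from the reactant as the data set optimised it on its own. The saddle point and the energies, at B3LYP-D3/TZVP, come from the RGD1 data set, which assigned the saddle point to this reaction with a trained classifier and reports no path followed from it at a DFT level; ours, on the data set's geometries, are the bond orders and charges, at B3LYP-D3(BJ)/def2-SVP. The data set lists this step in the opposite direction: the side told here as the reactant is the one that it lists as the product, and the barrier told here is counted from the data set's own energies of the saddle point and of that side. The calculation gives a barrier in electronic energy at B3LYP-D3/TZVP in the gas phase (above the reactant as the data set optimised it on its own) that comes to 59.9 kcal/mol. Between the two sides it gives a reaction energy of -31.3 kcal/mol in electronic energy at B3LYP-D3/TZVP in the gas phase (between the molecules of the two sides, each as the data set optimised it on its own). For the way back it gives a reverse barrier in electronic energy at B3LYP-D3/TZVP in the gas phase (above the product as the data set optimised it on its own) that comes to 91.2 kcal/mol.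

What became of the forecast, item by item? On the barrier: the blind forecast of 32.0 kcal/mol for the barrier in electronic energy at B3LYP-D3/TZVP in the gas phase (above the reactant as the data set optimised it on its own) lies 27.9 kcal/mol under the calculated value. On the bond of the migrating carbon to C4: the blind forecast of 2.05 Å for C3-C4 at the transition state is 0.15 Å shorter than the calculated value and counts as a hit. On the ring bond: the forecast of 1.95 Å for C7-C1 is 0.51 Å shorter than the calculated value. On the place of the saddle point: the blind forecast that the transition state would be central holds: the saddle point is central.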